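Which bonds have to be made and broken between the labelled atoms in `C[N:9]1[C:2](=[O:6])[C:8](=O)[C:1](Cl)=[C:4]1c1c(F)c(F)c(F)c(F)c1F>>C/[N:9]=[C:4](\c1c(F)c(F)c(F)c(F)c1F)[C:1](Cl)=[C:8]=O.[C-:2]#[O+:6]`? The step drawn here, read from left to right, is a loss of carbon monoxide from a pyrrole-2,3-dione to an imidoylketene.

Two bonds break, N9-C2 and C2-C8, and no bond forms between atoms that were apart in the reactant. Both broken bonds end at C2, and C2 leaves the molecule with O6 as carbon monoxide.

What does the reactant carry at these atoms? It is a five-membered ring made of N9, C2, C8, C1 and C4. N9 bears a methyl group and is bonded to both C2 and C4. C2 carries O6 as a carbonyl oxygen, and its neighbour C8 carries a carbonyl oxygen of its own. C1 bears a chlorine atom and is joined by a double bond to C4, which bears a pentafluorophenyl group.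

How are the remaining bonds drawn in the products? The organic product is an open chain. N9-C4 rises to a double bond, which makes C4 an imine carbon. C1-C4 drops to a single bond. C8-C1 rises to a double bond, and C8 is the ketene carbon, with double bonds to C1 and to its oxygen.

What is drawn for the departing fragment? C2-O6, a double bond in the reactant, is the triple bond of carbon monoxide, with a formal negative charge on C2 and a formal positive charge on O6.

Each barrier stands above the reactant at its lowest located minimum; nothing was optimised in a solvent model: the gas-phase geometries are kept, and the energy in such a model is computed on them as they are; barriers are told in electronic energy, at B3LYP-D3(BJ)/def2-SVP. The barrier of this step is 48.2 kcal/mol in the gas phase, 50.9 kcal/mol in a conductor-like polarizable continuum model of toluene: the change of medium shifts the barrier by +2.7 kcal/mol. Among the steps counted for the class, 245 in all, this change of medium moves the barrier by +2.8 kcal/mol in the median; +2.1 kcal/mol to +3.2 kcal/mol covers eight of ten steps; this step belongs to those counted and lies within that span. With a further step of the class in view, add 2.8 kcal/mol to the value in the gas phase, and the result estimates that step's barrier in the conductor-like model of toluene; the margin on that is 0.7 kcal/mol, the farthest that the span runs from its median; such a margin leaves the continuum model's own error aside. Worked through for this step, 48.2 kcal/mol plus 2.8 kcal/mol equals 51.0 kcal/mol, beside 50.9 kcal/mol computed in the conductor-like model of toluene, so that 0.1 kcal/mol lies between the two, inside the margin; had nothing been added, 2.7 kcal/mol would lie between the two.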